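Question: how high is the barrier of the step `C/[CH:3]=[N+:4](/C)[O-:7].COC(OC)[C:9]#[C:1]C>>COC(OC)[C:9]1=[C:1](C)[O:7][N:4](C)[C@H:3]1C`, and how does that figure vary with the kind of energy, the level of theory and the medium?

C3 carries a methyl group and a hydrogen and is double-bonded to N4. N4 carries a second methyl group and O7, with a formal positive charge on N4 and a formal negative charge on O7. The triple bond joins C9, which carries a dimethoxymethyl group, to C1, which carries a methyl group. C3-C9 and O7-C1 form, C3-N4 drops to a single bond and C9-C1 drops to a double bond. The product holds a five-membered ring of C3, N4, O7, C1 and C9.

As drawn, from left to right, this step is a 1,3-dipolar cycloaddition of a nitrone to an alkyne.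

From the structures one would expect neither partner to be pushed toward a low barrier. The forecaster reasoned that the dimethoxymethyl group would activate the triple bond only weakly. It expected the methyl group on C3 to come near that group on C9. It concluded that the step should be slow. The forecaster reasoned that trading two pi bonds for two single bonds would make the step exothermic, and it expected the weak nitrogen-oxygen bond of the ring and the lost charge separation of the nitrone to temper that, mistakenly in the latter case, since losing charge separation in itself normally favors the product.

Unless the sentence names something else, read every energy as electronic energy at ωB97M-V/def2-TZVP on geometries from B3LYP-D3(BJ)/def2-SVP in the gas phase and every barrier as measured from the separated molecules. The calculation gives this step a barrier that comes to 11.7 kcal/mol in electronic energy above the separated molecules at ωB97M-V/def2-TZVP//B3LYP-D3(BJ)/def2-SVP in the gas phase. On the height of the climb, the blind forecast of 22.0 kcal/mol for the barrier in electronic energy above the separated molecules at ωB97M-V/def2-TZVP//B3LYP-D3(BJ)/def2-SVP in the gas phase came out 10.3 kcal/mol too high.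

With zero-point energy included, the step has a barrier that comes to 13.2 kcal/mol in electronic energy with zero-point energy above the separated molecules at ωB97M-V/def2-TZVP//B3LYP-D3(BJ)/def2-SVP in the gas phase. Enthalpy gives a barrier that comes to 12.4 kcal/mol in enthalpy above the separated molecules at ωB97M-V/def2-TZVP//B3LYP-D3(BJ)/def2-SVP in the gas phase. Free energy then gives a barrier that comes to 27.7 kcal/mol in free energy (harmonic, 1 atm) above the separated molecules at ωB97M-V/def2-TZVP//B3LYP-D3(BJ)/def2-SVP in the gas phase. The treatment of low modes after Grimme places the entropy of each vibration between that of a harmonic oscillator and that of a free rotor, closer to the rotor the softer the vibration, while zero-point energy and enthalpy stay harmonic. That treatment gives a barrier that comes to 27.6 kcal/mol in free energy (low modes after Grimme, 1 atm) above the separated molecules at ωB97M-V/def2-TZVP//B3LYP-D3(BJ)/def2-SVP in the gas phase. Changing the standard state of the harmonic free energy gives a barrier that comes to 25.8 kcal/mol in free energy (harmonic, 1 M) above the separated molecules at ωB97M-V/def2-TZVP//B3LYP-D3(BJ)/def2-SVP in the gas phase. The same change under the Grimme treatment gives a barrier that comes to 25.7 kcal/mol in free energy (low modes after Grimme, 1 M) above the separated molecules at ωB97M-V/def2-TZVP//B3LYP-D3(BJ)/def2-SVP in the gas phase.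

Turning to the level of theory, keeping the structures of the saddle point and of the minima on both sides as B3LYP-D3(BJ)/def2-SVP gave them, the barrier in electronic energy above the separated molecules in the gas phase is 6.3 kcal/mol at B3LYP-D3(BJ)/def2-SVP, 8.2 kcal/mol at M06-2X/6-31G(d), 10.7 kcal/mol at PBE0-D3(BJ)/def2-TZVP, 12.8 kcal/mol at ωB97X-D/6-311+G(d,p) and 11.7 kcal/mol at ωB97M-V/def2-TZVP. Of the alternatives, with B3LYP-D3(BJ)/def2-SVP as the reference, M06-2X/6-31G(d)//B3LYP-D3(BJ)/def2-SVP gives a barrier, counted from the separated molecules, that is 1.9 kcal/mol higher, in electronic energy in the gas phase. Beside it, with B3LYP-D3(BJ)/def2-SVP as the reference, PBE0-D3(BJ)/def2-TZVP//B3LYP-D3(BJ)/def2-SVP gives a barrier, counted from the separated molecules, that is 4.4 kcal/mol higher, in electronic energy in the gas phase. Finally, with B3LYP-D3(BJ)/def2-SVP as the reference, ωB97X-D/6-311+G(d,p)//B3LYP-D3(BJ)/def2-SVP gives a barrier, counted from the separated molecules, that is 6.5 kcal/mol higher, in electronic energy in the gas phase.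

Solvent models come last: going from the gas phase to a conductor-like polarizable continuum model of acetonitrile at B3LYP-D3(BJ)/def2-SVP, in electronic energy, raises the barrier, counted from the separated molecules, by 5.4 kcal/mol. In the same way, going from the gas phase to the SMD (solvation model based on density) continuum model of acetonitrile at B3LYP-D3(BJ)/def2-SVP, in electronic energy, raises the barrier, counted from the separated molecules, by 5.6 kcal/mol. Next, going from the gas phase to a conductor-like polarizable continuum model of toluene at B3LYP-D3(BJ)/def2-SVP, in electronic energy, raises the barrier, counted from the separated molecules, by 3.0 kcal/mol. Likewise, going from the gas phase to the SMD (solvation model based on density) continuum model of toluene at B3LYP-D3(BJ)/def2-SVP, in electronic energy, raises the barrier, counted from the separated molecules, by 3.7 kcal/mol.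

The path ends with a reaction energy of -43.8 kcal/mol in electronic energy between the minima at the two ends of the path at ωB97M-V/def2-TZVP//B3LYP-D3(BJ)/def2-SVP in the gas phase. The calculation also has a reaction energy of -40.4 kcal/mol in electronic energy between the minima at the two ends of the path at B3LYP-D3(BJ)/def2-SVP in the gas phase. The step shows a reaction energy of -52.4 kcal/mol in electronic energy between the separate, relaxed molecules of the two sides at ωB97M-V/def2-TZVP//B3LYP-D3(BJ)/def2-SVP in the gas phase. The blind forecast of -40.0 kcal/mol for the reaction energy in electronic energy between the separate, relaxed molecules of the two sides at ωB97M-V/def2-TZVP//B3LYP-D3(BJ)/def2-SVP in the gas phase came out 12.4 kcal/mol too high.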